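We start at the reactant end of the path, with both partners on the board as drawn: `C=C/[CH:1]=[N+:4](\C)[CH2-:7].C[C:3](CC#N)=[CH2:8]>>C=C[C@H:1]1[N:4](C)[CH2:7][CH2:8][C@:3]1(C)CC#N`. As drawn, from left to right, this step is a 1,3-dipolar cycloaddition of an azomethine ylide to an alkene. Let us read the left side atom by atom. In the azomethine ylide, C1 carries a vinyl group and one hydrogen and is drawn double to N4. N4 bears a methyl group and the formal positive charge, and it is joined to C7, a methylene end with the formal negative charge. In the alkene, C3 carries a methyl group and a cyanomethyl arm and is drawn double to C8, the other methylene end.

Now the right side. Two bonds form, C1-C3 and C7-C8, and a ring of five atoms closes: C1, N4, C7, C8 and C3. C1-N4 drops to a single bond, and C3-C8 drops to a single bond. In the drawn product C1 and C3 are both stereocentres, and C3 has four carbon neighbours. The cyano group comes through as drawn on both sides. The transition state we follow is endo, with the methyl group on C3 as the reference group, and its reacting atoms form a ring of five atoms.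

For the energies, unless something else is named, an energy here is an electronic energy at B3LYP-D3(BJ)/def2-SVP in the gas phase and a barrier is counted from the complex of the two partners. For the bonds, bond orders are Wiberg bond orders in the IAO basis.

C7 and C8 are the two methylene ends, and C1 and C3 the two substituted carbons. The atoms to watch are these four, in the pairs C1 with C3 and C7 with C8: once 2% of the stretch of the path in which the bonds change lies behind, the electronic energy at B3LYP-D3(BJ)/def2-SVP in the gas phase has come to 1.2 kcal/mol above the complex of the two partners; C1-C3 measures 2.97 Å (bond order 0.05), C7-C8 measures 2.82 Å (0.07).

Where does the transition state lie? The transition state comes at 38% of the stretch of the path in which the bonds change. How high is the climb to it? The calculation finds a 5.0 kcal/mol barrier at B3LYP-D3(BJ)/def2-SVP in the gas phase, in electronic energy, above the complex of the two partners. Beside it stands a 6.9 kcal/mol barrier at ωB97M-V/def2-TZVP//B3LYP-D3(BJ)/def2-SVP in the gas phase, in electronic energy, above the complex of the two partners. Is this transition state early or late? Early or late is judged here by the bond orders: on average the two forming bonds have come 27% of their way at the transition state (early under 40%, late over 60%), which makes it early; the place on the way, in per cent of the stretch, is a second measure. Along the path the bonds change in one stage.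

Now we return to the pairs C1 with C3 and C7 with C8: once 74% of the stretch of the path in which the bonds change lies behind, the electronic energy at B3LYP-D3(BJ)/def2-SVP in the gas phase has come to 15.3 kcal/mol below the complex of the two partners; C1-C3 measures 2.20 Å (bond order 0.58), C7-C8 measures 1.71 Å (0.88). At 74% of that stretch the path is not yet at its end: the energy there lies 28.2 kcal/mol above the minimum at the product end of the path. The calculation gives a reaction energy of -43.5 kcal/mol at B3LYP-D3(BJ)/def2-SVP in the gas phase, in electronic energy, between the minima at the two ends of the path. For steps of this kind the more reliable ωB97M-V/def2-TZVP puts the reaction energy about 9 kcal/mol lower than B3LYP-D3(BJ)/def2-SVP does, which would make it about -52 kcal/mol for this step.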